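`c1ccc(O[C:5]([CH:10]=[C:6]=[O:8])=[O:9])cc1.C[CH:7]=[O:4]>>C[C@@H:7]1[O:9][C:5](Oc2ccccc2)=[CH:10][C:6](=[O:8])[O:4]1`

`c1cc([C:5]([CH:10]=[C:6]=[O:8])=[O:9])ccn1.C[CH:7]=[O:4]>>C[C@H:7]1[O:9][C:5](c2ccncc2)=[CH:10][C:6](=[O:8])[O:4]1`

The pair shown is made of two reactions of a single class: from left to right as drawn, a [4+2] cycloaddition of an alpha-oxoketene with a carbonyl compound to a 1,3-dioxin-4-one each time.

The single change between the two reactions is the group on C5: a phenoxy group, bound to C5 through its oxygen atom, in the phenoxy member, and a 4-pyridyl group, bound to C5 through the ring carbon opposite the ring nitrogen, in the 4-pyridyl member. On the left-hand side of each member stand two molecules. One is the alpha-oxoketene, in which C5 carries O9 as a carbonyl oxygen and is bonded to C10, and C10 is doubly bonded to C6, which is doubly bonded to O8. The other, the same in both members, is acetaldehyde, with its carbonyl group made up of C7 and O4. On the right-hand side of each member stands one molecule, a six-membered ring with two oxygen atoms. Its ring runs from C7 through O9, C5, C10, C6 and O4 back to C7. The right-hand side has two bonds that the left-hand side lacks: O9-C7 forms and C6-O4 forms. O9-C5, C10-C6 and C7-O4 each drop to a single bond, and C5-C10 rises to a double bond. The changed group stands on C5 on both sides, and C5 is itself an atom whose bonds change, in O9-C5 and C5-C10.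

Neither the kind of energy nor the medium changes: each number is an electronic reaction energy in the gas phase; the same structures, those optimised at B3LYP-D3(BJ)/def2-SVP, are used at both levels; either member's reaction energy is a difference between the separate, relaxed molecules of the two sides: right-hand side less left-hand side; reaction energies are ranked with their signs, the more negative being the lower, and not ranked at 1.0 kcal/mol or less apart.

Taken at M06-2X/def2-TZVP, the reaction energy is -22.8 kcal/mol in the phenoxy member's case and -35.3 kcal/mol in the 4-pyridyl member's: the 4-pyridyl member is lower in reaction energy by 12.5 kcal/mol.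

The phenoxy member has a reaction energy of -21.1 kcal/mol at ωB97M-V/def2-TZVP, the 4-pyridyl member one of -33.0 kcal/mol; the 4-pyridyl member's reaction energy is the lower of the two, by 11.9 kcal/mol.

On paper, the 4-pyridyl member's reaction forwards and the phenoxy member's backwards add up to an exchange, whose energy is the 4-pyridyl member's reaction energy less the phenoxy member's.

The phenoxy member's reaction energy shifts by +1.7 kcal/mol between M06-2X/def2-TZVP and ωB97M-V/def2-TZVP; the 4-pyridyl member's shifts by +2.3 kcal/mol; the difference between the two changes by 0.6 kcal/mol, from -12.5 kcal/mol to -11.9 kcal/mol.

For 824 pairs from 468 reactions of the class, a reaction energy shifts by 1.9 kcal/mol in the median, a difference by 0.3 kcal/mol (sizes only); eight in ten differences change by 0.5 kcal/mol at most; for the 567 pairs that can be ranked at M06-2X/def2-TZVP, the ranking at ωB97M-V/def2-TZVP is the same in 527, reversed in none and too close to call in 40; this pair was itself counted.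

If the pair is a new one of this class, carry the difference at M06-2X/def2-TZVP over unchanged; eight times out of ten the difference at ωB97M-V/def2-TZVP lies within 0.5 kcal/mol of that; the ranking is kept in 527 of 567 ranked pairs; the 0.3 kcal/mol of a difference compares with 1.9 kcal/mol for a reaction energy on its own: at least double; the counts compare one setting with the other and give no verdict on either level.

Held against that rule, this pair's difference changes by 0.6 kcal/mol, outside the rule's 0.5 kcal/mol; at M06-2X/def2-TZVP as at ωB97M-V/def2-TZVP, the lower reaction energy belongs to the 4-pyridyl member.

How often such an estimate holds was counted on some computed cases of the class; for further cases it may hold less often.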